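In `CC(C)C[C@H:1](C)[C:8](=O)[CH:7]=[N+:2]=[N-:4]` the carbonyl carbon C8 has two carbon neighbours. One is C1, a stereocentre that carries a hydrogen, a methyl group and an isobutyl group. The other is C7, which carries a hydrogen and the diazo unit of N2 and N4. The products as drawn are the ketene `CC(C)C[C@H:1](C)[CH:7]=[C:8]=O` and dinitrogen, `[N:2]#[N:4]`. Comparing the two sides, the new bond C1-C7 forms, C1-C8 and C7-N2 break, C8-C7 rises to a double bond, and N2-N4 rises to a triple bond.

The forecaster read this as a Wolff rearrangement and pictured a single transition state in which C1 migrated to C7 as dinitrogen left. The forecaster reasoned that losing dinitrogen would be costly because conjugation with the carbonyl stabilised the diazo carbon. It reasoned that the migration should ease this cost because C1 would begin bonding to C7 as the carbon-nitrogen bond lengthened. The forecaster judged a secondary alkyl carbon to be a reasonably good migrating group. For the overall reaction it expected the dinitrogen triple bond to supply the main driving force. The reaction should then be clearly exothermic.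

Putting figures on these questions first requires a convention. What follows is electronic energy at ωB97M-V/def2-TZVP on geometries from B3LYP-D3(BJ)/def2-SVP in the gas phase wherever nothing else is named, with each barrier counted from the reactant at its lowest located minimum. For the climb to the saddle point, the calculation finds a 32.7 kcal/mol barrier in electronic energy above the reactant at its lowest located minimum at ωB97M-V/def2-TZVP//B3LYP-D3(BJ)/def2-SVP in the gas phase. The blind forecast of 27.0 kcal/mol for the barrier in electronic energy above the reactant at its lowest located minimum at ωB97M-V/def2-TZVP//B3LYP-D3(BJ)/def2-SVP in the gas phase was 5.7 kcal/mol too low. The overall balance of the reaction comes to a reaction energy of -34.3 kcal/mol in electronic energy between the separate, relaxed molecules of the two sides at ωB97M-V/def2-TZVP//B3LYP-D3(BJ)/def2-SVP in the gas phase. The blind forecast of -20.0 kcal/mol for the reaction energy in electronic energy between the separate, relaxed molecules of the two sides at ωB97M-V/def2-TZVP//B3LYP-D3(BJ)/def2-SVP in the gas phase was 14.3 kcal/mol too high.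

One saddle point can be quoted with several barriers, each correct for its own kind of energy. With zero-point energy included, the figure is a 29.3 kcal/mol barrier in electronic energy with zero-point energy above the reactant at its lowest located minimum at ωB97M-V/def2-TZVP//B3LYP-D3(BJ)/def2-SVP in the gas phase. The enthalpy of activation is the enthalpy difference between the saddle point and the reactant, which includes the zero-point energy and the thermal energy at the chosen temperature. Expressed that way, the climb is a 29.9 kcal/mol barrier in enthalpy above the reactant at its lowest located minimum at ωB97M-V/def2-TZVP//B3LYP-D3(BJ)/def2-SVP in the gas phase. The harmonic treatment of free energy gives a 28.7 kcal/mol barrier in free energy (harmonic, 1 atm) above the reactant at its lowest located minimum at ωB97M-V/def2-TZVP//B3LYP-D3(BJ)/def2-SVP in the gas phase. Treating the low modes separately gives a 28.8 kcal/mol barrier in free energy (low modes after Grimme, 1 atm) above the reactant at its lowest located minimum at ωB97M-V/def2-TZVP//B3LYP-D3(BJ)/def2-SVP in the gas phase. A change of standard state brings a 28.7 kcal/mol barrier in free energy (harmonic, 1 M) above the reactant at its lowest located minimum at ωB97M-V/def2-TZVP//B3LYP-D3(BJ)/def2-SVP in the gas phase for the harmonic treatment. The low-mode treatment then has a 28.8 kcal/mol barrier in free energy (low modes after Grimme, 1 M) above the reactant at its lowest located minimum at ωB97M-V/def2-TZVP//B3LYP-D3(BJ)/def2-SVP in the gas phase.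

The structures can also stay as they are while the method of the energy changes. Keeping the structures of the saddle point and of the minima on both sides as B3LYP-D3(BJ)/def2-SVP gave them, the barrier in electronic energy above the reactant at its lowest located minimum in the gas phase is 42.6 kcal/mol at B3LYP-D3(BJ)/def2-SVP, 37.1 kcal/mol at B3LYP-D3(BJ)/def2-TZVP, 35.8 kcal/mol at M06-2X/6-311+G(d,p) and 32.7 kcal/mol at ωB97M-V/def2-TZVP. Taking the comparisons singly, in electronic energy in the gas phase, the change from B3LYP-D3(BJ)/def2-SVP to B3LYP-D3(BJ)/def2-TZVP//B3LYP-D3(BJ)/def2-SVP lowers the barrier, counted from the reactant at its lowest located minimum, by 5.5 kcal/mol. For the remaining pair, in electronic energy in the gas phase, the change from B3LYP-D3(BJ)/def2-SVP to M06-2X/6-311+G(d,p)//B3LYP-D3(BJ)/def2-SVP lowers the barrier, counted from the reactant at its lowest located minimum, by 6.8 kcal/mol.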